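`O=[C:1]([N:4]=[N+:7]=[N-:2])[c:6]1ccccc1Oc1ccccc1`

The carbonyl carbon C1 stands at the centre of the reactant `[N-:2]=[N+:7]=[N:4][C:1](=O)[c:6]1ccccc1Oc1ccccc1`. It holds the carbonyl oxygen, the ring carbon C6 and the azide nitrogen N4. From N4 the azide chain runs on through N7 to N2, with a formal positive charge on N7 and a formal negative charge on N2. C6 is part of a benzene ring, and the ring carbon next to C6 carries a phenoxy group, an oxygen that links this ring to a second benzene ring. Neither that oxygen nor the second ring is among the reacting atoms.

Which bonds have to change? Labelled on both sides, the step is `O=[C:1]([N:4]=[N+:7]=[N-:2])[c:6]1ccccc1Oc1ccccc1>>[N:2]#[N:7].O=[C:1]=[N:4][c:6]1ccccc1Oc1ccccc1`. As drawn, from left to right, this step is a Curtius rearrangement. Comparing the two sides, C6 holds C1 on the left and N4 on the right: C6-N4 is a new bond and C6-C1 breaks. In the reactant C6 and N4 are both bonded to C1, so the new bond closes across C1. N4-N7 breaks as well, and N7 and N2 leave as dinitrogen `[N:2]#[N:7]`, drawn with a triple bond between them. On the left N4 has C1 and N7 as its neighbours, on the right C1 and C6. C1-N4 rises to a double bond, and C1 stands between its oxygen and N4 in the isocyanate `O=[C:1]=[N:4][c:6]1ccccc1Oc1ccccc1`. Of the three bonds that form or break, C6-N4 shares C6 with C6-C1 and N4 with N4-N7.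

The path from the reactant end to the product end can now be followed, with energies and bond orders on a fixed footing. Unless something else is named, an energy here is an electronic energy at B3LYP-D3(BJ)/def2-SVP in the gas phase, and a barrier is counted from the minimum at the reactant end of the path. Bond orders are Wiberg bond orders in the IAO basis and charges are IAO charges.

Where does the transition state lie? The transition state lies at 22% of the stretch of the path in which the bonds change. The atoms to look at there are C6 with its two partners C1 and N4, and N4 with its partner N7. At 22% of the stretch of the path in which the bonds change the electronic energy at B3LYP-D3(BJ)/def2-SVP in the gas phase is 36.3 kcal/mol above the minimum at the reactant end of the path, with C6-N4 at 2.11 Å (bond order 0.19), C6-C1 at 1.55 Å (0.81), N4-N7 at 1.76 Å (0.52). Judged by how far the bond changes have come, the transition state is early.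

How high is the climb to that point? The climb comes out as a 36.3 kcal/mol barrier in electronic energy above the minimum at the reactant end of the path at B3LYP-D3(BJ)/def2-SVP in the gas phase. Beside it stands a 28.1 kcal/mol barrier in electronic energy above the minimum at the reactant end of the path at ωB97M-V/def2-TZVP//B3LYP-D3(BJ)/def2-SVP in the gas phase.

In how many stages does the path run? The path runs in one stage.

Do the bonds change together or one after the other? N4-N7 is the bond to set against the other two. Along the path C6-N4 lags behind N4-N7, and along the path C6-C1 lags behind N4-N7.

The next place on the path to look at holds the same three bonds: the new bond C6-N4, the bond C6-C1 that has to break, and N4-N7, the link to the departing dinitrogen. At 74% of the stretch of the path in which the bonds change the electronic energy at B3LYP-D3(BJ)/def2-SVP in the gas phase is 18.0 kcal/mol below the minimum at the reactant end of the path, with C6-N4 at 1.47 Å (bond order 0.90), C6-C1 at 1.96 Å (0.13), N4-N7 at 2.55 Å (0.01). The point at 74% of that stretch is not the path's end: its energy stands 34.3 kcal/mol above the minimum at the product end of the path. The step has a reaction energy of -52.3 kcal/mol in electronic energy between the minima at the two ends of the path at B3LYP-D3(BJ)/def2-SVP in the gas phase. With the geometries unchanged, a better level, ωB97M-V/def2-TZVP, gives this step a reaction energy of -60.4 kcal/mol.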